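`C[Si:9](C)(C)[C@@H:2]1[CH:7]=[CH:6][CH:4]=[C:5]1F>>C[Si:9](C)(C)[C:5]1(F)[CH:2]=[CH:7][CH:6]=[CH:4]1`

`C[Si:9](C)(C)[C@@H:2]1[CH:7]=[CH:6][CH:4]=[C:5]1Cl>>C[Si:9](C)(C)[C:5]1(Cl)[CH:2]=[CH:7][CH:6]=[CH:4]1`

Each of the two reactions drawn here, read from left to right, is a [1,5]-sigmatropic shift of a silyl group around a cyclopentadiene ring.

The single change between the two structures is the halogen on C5: fluorine in the fluoro member, chlorine in the chloro member. Each reactant is a cyclopentadiene, a five-membered carbon ring holding two double bonds, with a trimethylsilyl group on its one saturated ring carbon. That carbon is C2, which bears a hydrogen and the silicon atom Si9 and stands between C7 and C5 in the ring. From C2 the ring runs through C7, C6 and C4 to C5, with double bonds at C6-C7 and C5-C4. In both members the Si9-C5 bond forms and the Si9-C2 bond breaks. In the ring, C2-C7 rises to a double bond, C4-C6 rises to a double bond, C6-C7 drops to a single bond and C5-C4 drops to a single bond. The halogen therefore sits on an atom that gains a bond, and that atom, C5, is the ring neighbour of C2, the atom that loses one. Each product is a cyclopentadiene whose saturated ring carbon is C5, bearing both the trimethylsilyl group and the halogen.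

The zero of both barriers is the reactant at its lowest located minimum; which barrier is the lower is said only for gaps over 1.0 kcal/mol; each structure is optimised at B3LYP-D3(BJ)/def2-SVP, and the harmonic frequencies are computed on it at the same level; the numbers compared are barriers at B3LYP-D3(BJ)/def2-SVP in the gas phase; a free energy here means 298.15 K and an ideal gas at 1 atm for every molecule.

The barriers in electronic energy are 20.2 kcal/mol for the fluoro member and 19.0 kcal/mol for the chloro member; between the two lies a gap of 1.2 kcal/mol, the chloro member being the lower.

In free energy the barrier is 20.7 kcal/mol for the fluoro member and 19.6 kcal/mol for the chloro member: the two lie 1.1 kcal/mol apart, and the chloro member has the lower barrier.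

Going from electronic energy to free energy, the barrier of the fluoro member moves by +0.5 kcal/mol, that of the chloro member by +0.6 kcal/mol; taken as the chloro member's barrier less the fluoro member's, the gap is -1.2 kcal/mol in electronic energy and -1.1 kcal/mol in free energy, a move of 0.1 kcal/mol.

Over 132 counted pairs, made of 107 reactions of this class, a single barrier moves by a median of 0.5 kcal/mol, the gap of a pair by a median of 0.3 kcal/mol, signs left aside; eight of ten gaps stay within 0.6 kcal/mol; the order that is called in electronic energy, in 98 pairs, stands in free energy in 93, is turned round in none and is too close to call in 5; this pair is among those counted.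

When a further pair of the class is taken up, take the gap in electronic energy as the estimate of the gap in free energy, usually to within 0.6 kcal/mol; a single barrier moves further, though by less than twice as much: 0.5 kcal/mol in the median against 0.3 kcal/mol; none of these numbers says how accurate the harmonic treatment is.

This pair's own move of the gap, 0.1 kcal/mol, lies within the 0.6 kcal/mol that covers eight cases of ten; the order of the two holds, with the chloro member the lower in electronic energy as in free energy.

How often such an estimate holds was counted on some computed cases of the class; for further cases it may hold less often.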